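`O=[C:2]1[CH2:6][CH:8]=[CH:9][C@H:1](C2CCCC2)[O:3]1>>O=[C:2]=[O:3].C1CCC(/[CH:1]=[CH:9]/[CH:8]=[CH2:6])C1`

`CC(C)(C)[C@H:1]1[CH:9]=[CH:8][CH2:6][C:2](=O)[O:3]1>>CC(C)(C)/[CH:1]=[CH:9]/[CH:8]=[CH2:6].O=[C:2]=[O:3]`

The pair shown is made of two reactions of a single class: from left to right as drawn, a retro-hetero-Diels-Alder loss of carbon dioxide from a 3,6-dihydro-2-pyranone to a diene each time.

The cyclopentyl member and the tert-butyl member share one plan: on the left-hand side stands a single molecule, a six-membered cyclic ester with one carbon-carbon double bond in its ring, and on the right-hand side stand carbon dioxide and an open-chain diene. In the ring, C2 carries the carbonyl oxygen and is bonded to O3 and to the methylene carbon C6. C6 is bonded to C8, C8 is double-bonded to C9, C9 is bonded to C1, and C1 is bonded to O3. On the right-hand side, the bonds C6-C2 and C1-O3 are gone. C2, O3 and the carbonyl oxygen make up the carbon dioxide, in which O3-C2 rises to a double bond. C6, C8, C9 and C1 make up the diene: C6-C8 and C9-C1 each rise to a double bond, and C8-C9 drops to a single bond. The one group changed is the group on C1, a cyclopentyl group in the cyclopentyl member and a tert-butyl group in the tert-butyl member. It sits directly on an atom whose bonds change: on the left-hand side on the ring carbon C1 bonded to O3, on the right-hand side on C1 at the end of the diene.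

For both members the reaction energy is taken between the separate, relaxed molecules of the two sides, right-hand side less left-hand side; neither kind of energy has structures of its own: structures and harmonic frequencies are those of B3LYP-D3(BJ)/def2-SVP; the four reaction energies are computed at B3LYP-D3(BJ)/def2-SVP for the gas phase; lower means more negative or less positive, and a lower member is named only where the two differ by more than 1.0 kcal/mol; each free energy is that of ideal gases at 1 atm and 298.15 K; both reactions split one molecule into two; the entropy gained with the new free motion enters only the free energy, with a minus sign.

For the reaction energy in electronic energy the calculation returns 3.7 kcal/mol for the cyclopentyl member and 3.8 kcal/mol for the tert-butyl member, 0.1 kcal/mol from each other: no lower member is named.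

The cyclopentyl member has a reaction energy of -12.7 kcal/mol in free energy, the tert-butyl member one of -11.4 kcal/mol; the difference comes to 1.3 kcal/mol, and the lower value belongs to the cyclopentyl member.

The difference, the tert-butyl member's reaction energy less the cyclopentyl member's, is itself a reaction energy: that of a formal exchange, the tert-butyl member's reaction run forwards and the cyclopentyl member's run backwards.

The cyclopentyl member's reaction energy shifts by -16.4 kcal/mol between electronic energy and free energy; the tert-butyl member's shifts by -15.2 kcal/mol; the difference between the two changes by 1.2 kcal/mol, from +0.1 kcal/mol to +1.3 kcal/mol.

Within the class (300 counted pairs from 247 reactions), by size, reaction energies shift by 14.4 kcal/mol in the median and differences change by 0.5 kcal/mol; eight in ten differences change by no more than 1.2 kcal/mol; ranking is possible in electronic energy for 215 pairs: in free energy the ranking comes out the same in 176, opposite in 1, too close to call in 38; this pair was itself counted.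

Looking ahead to the next pair of this class, carry the difference in electronic energy over unchanged; eight times out of ten the difference in free energy lies within 1.2 kcal/mol of that; the ranking is kept in 176 of 215 ranked pairs; single reaction energies are shifted at least twice as much, 14.4 kcal/mol against 0.5 kcal/mol in the median; agreement between the two settings is counted; the accuracy of the harmonic treatment is a separate matter.

This pair: a change of 1.2 kcal/mol in the difference, within the 1.2 kcal/mol that covers eight pairs in ten; no ranking can be given in electronic energy; in free energy the cyclopentyl member is the lower.

How often such an estimate holds was counted on some computed cases of the class; for further cases it may hold less often.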